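How high is the barrier when this iridium hydride hands its hydrogens to a ketone? Here is the step, drawn in full: `c1ccc(S[C@H]2C[C:4](=[O:3])[C@@H]3OC[C@H]2O3)cc1.[IrH+:6]<-1<-2<-3<-45(<-[NH:1](C)CC[O:2]5)<-[c]5([c]4(C)[c]3(C)[c]1(C)[c-]52C)C>>c1ccc(S[C@H]2C[C@@H:4]([OH:3])[C@@H]3OC[C@H]2O3)cc1.[Ir+:6]<-1<-2<-3<-45([O:2]CC[N:1]5C)<-[c-]5(C)[c]4(C)[c]1([c]2(C)[c]35C)C`

At the start Ir6 carries pentamethylcyclopentadienyl and an amino alkoxide. The amine N1 carries a methyl group and H1, and an ethylene chain joins it to O2. The structures and energies were obtained with OrbMol v2, a neural network potential. The whole is neutral, as the charges drawn on the metal and on its ring cancel. At the start and at the end the two molecules make up one complex. As the drawing has it, C4-H6 and O3-H1 form, and Ir6-H6 and N1-H1 break. As drawn, the step is a transfer of two hydrogens, one from iridium and one from nitrogen, to a carbonyl group. The acceptor carbon C4 carries O3 and lies in a bridged bicyclic cage with two ring oxygens, and a phenylthio group sits on another cage carbon.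

The forecaster had the structures, the type of step, the method and a remark on the start, and no number. The forecaster took the hydride to be strongly hydridic, as the ring and the alkoxide both pushed electron density onto iridium, and judged the amine a modest acid, slightly weakened and crowded by its methyl group. It regarded the ketone as activated by the neighbouring ring oxygen and by cage strain, part of which it thought would be repaid as C4 moved toward tetrahedral geometry. It pictured an outer-sphere transfer, concerted but uneven, with H6 reaching C4 first while H1 held O3 by a hydrogen bond and the proton followed late. With that hydrogen bond already in place at the start and offsetting the charge separation, it reckoned on a low barrier. It also reckoned on a slightly downhill step, with nitrogen and oxygen donation stabilising the unsaturated iridium centre and the alcohol staying attached by a hydrogen bond. From a mild step with a small barrier, it placed the saddle point somewhat early to middling, with the hydride still well away from C4 and only partway off Ir6.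

OrbMol v2 imitates ωB97M-V/def2-TZVPD, and a small network trained at that level on similar steps corrected the electronic energies. Zero-point energy is not part of the electronic energies, and a hydrogen moves in this step. Gas-phase electronic energy is meant, measured from the starting form. The step carries a barrier that comes to 15.8 kcal/mol. A single arrangement and conformer of the partners was followed, and a lower one may exist. The second minimum sits 1.4 kcal/mol below the first. On the barrier the forecaster offered 9.0 kcal/mol, which is 6.8 kcal/mol too low. The guess for the end minus the start, -3.0 kcal/mol, turned out 1.6 kcal/mol too low.

The geometry tells the rest of the story. The hydride still bridges metal and carbon at the saddle point, nearer to carbon, while the proton is on the move. Take the hydride's path first. In the reactant form Ir6-H6 is 1.60 Å, at the saddle point 1.90 Å. The guess of 1.71 Å for Ir6-H6 at the transition state ended up 0.19 Å too short. C4-H6 is 1.22 Å at the saddle point and 1.10 Å in the product form. For C4-H6 in the transition structure the guess came to 1.52 Å, 0.30 Å too long. Now follow the proton. N1-H1 is 1.02 Å in the reactant form and 1.14 Å at the transition state. O3-H1 is 0.98 Å in the product form. The saddle-point length of O3-H1 is left out, as the method fixes it less well. The angle N1-H1-O3 measures 169° at the transition state. The carbonyl turns into an alcohol carbon along the way. In the reactant form O3-C4 is 1.21 Å, at the transition state 1.32 Å, in the product form 1.41 Å. The chelate ring moves as well. Ir6-N1 stands at 2.10 Å at the saddle point, against 2.17 Å in the reactant form and 1.96 Å in the product form. Ir6-O2 runs from 2.06 Å through 2.01 Å in the transition state to 1.97 Å.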